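`C[C@H:8]1[CH:4]=[C:7](C=O)[CH2:1][C:6]1=[O:5]>>C/[CH:8]=[CH:4]/[C:7](C=O)=[CH2:1].[C-:6]#[O+:5]`

`C[Si](C)(C)[C:7]1=[CH:4][C@H:8](C)[C:6](=[O:5])[CH2:1]1>>C[Si](C)(C)[C:7](/[CH:4]=[CH:8]/C)=[CH2:1].[C-:6]#[O+:5]`

The pair shown is made of two reactions of a single class: from left to right as drawn, a cheletropic loss of carbon monoxide from a cyclic ketone to a diene each time.

The one change between the two structures is the group on C7: formyl in the formyl member, trimethylsilyl in the trimethylsilyl member. In each reaction the left-hand side holds one molecule, a five-membered cyclic ketone with one double bond in the ring. The right-hand side holds two molecules, an open-chain diene and carbon monoxide. The ring atoms run C8, C4, C7, C1, C6, and O5 is the carbonyl oxygen on C6. In both members two bonds break, C8-C6 and C1-C6, the two ring bonds of the carbonyl carbon, so C6 and O5 stand on the right-hand side as carbon monoxide. No pair of atoms is joined on the right that is unjoined on the left. C8-C4 and C7-C1 each rise to a double bond, C4-C7 drops to a single bond, and C6-O5 rises to a triple bond. The four diene carbons are C1, C7, C4 and C8, in chain order. The changed group sits on C7 on each side, and C7 is itself an atom whose bonds change: a ring atom of the double bond C4-C7 on the left, an inner diene carbon at the double bond C7-C1 on the right. On the left-hand side C1 lies between C7 and C6.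

A difference of 1.0 kcal/mol or less is too close to call; above that, the lower reaction energy is the more negative or less positive one; a reaction energy is, for both members, the difference between the separate, relaxed molecules of the two sides, left-hand side subtracted from right-hand side; neither kind of energy has structures of its own: structures and harmonic frequencies are those of B3LYP-D3(BJ)/def2-SVP; the reaction energies compared come from the single level B3LYP-D3(BJ)/def2-SVP, for the gas phase; in the free energies the temperature is 298.15 K and each molecule is an ideal gas at 1 atm; where one molecule becomes two, vibration is traded for the free motion of a further molecule, and the entropy so gained puts the reaction energy in free energy below the electronic one.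

The formyl member's reaction energy in electronic energy amounts to 28.5 kcal/mol, the trimethylsilyl member's to 29.3 kcal/mol, 0.8 kcal/mol from each other: no lower member is named.

For the reaction energy in free energy the calculation returns 13.7 kcal/mol for the formyl member and 15.1 kcal/mol for the trimethylsilyl member; the formyl member's reaction energy is the lower of the two, by 1.4 kcal/mol.

Run the trimethylsilyl member's reaction forwards and the formyl member's backwards, on paper: the energy of that exchange is the trimethylsilyl member's reaction energy less the formyl member's.

As the kind of energy changes, the formyl member's reaction energy shifts by -14.8 kcal/mol, the trimethylsilyl member's by -14.2 kcal/mol; the difference between the two changes by 0.6 kcal/mol, from +0.8 kcal/mol to +1.4 kcal/mol.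

For 320 pairs from 264 reactions of the class, the median shift of a reaction energy is 14.8 kcal/mol in size, the median change of a difference 0.3 kcal/mol; eight in ten differences change by 0.7 kcal/mol or less; of 192 pairs with a lower member in electronic energy, that member is still the lower in free energy in 163, the other one in none, and the call is too close in 29; this pair was itself counted.

If the pair is a new one of this class, take the difference as it stands in electronic energy and use that value in free energy: eight pairs out of ten stay within 0.7 kcal/mol; of the 192 ranked pairs the ranking survives in 163; for a single reaction energy the median shift is 14.8 kcal/mol, two times the difference's 0.3 kcal/mol or more; agreement between the two settings is counted; the accuracy of the harmonic treatment is a separate matter.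

Held against that rule, this pair's difference changes by 0.6 kcal/mol, within the rule's 0.7 kcal/mol; the call is too close in electronic energy; in free energy the lower reaction energy belongs to the formyl member.

How often such an estimate holds was counted on some computed cases of the class; for further cases it may hold less often.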